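Which bonds have to be made and broken in `C/[N+:2]([CH2-:6])=[CH:4]/C#N.CN(C)[CH:3]=[CH2:8]>>CN(C)[C@@H:3]1[CH2:6][N:2](C)[C@@H:4](C#N)[CH2:8]1`? C4-C8 forms and C6-C3 forms, and these are the two new bonds of the step. C8-C3, the double bond of the alkene, drops to a single bond. C6-N2 is drawn as a single bond on both sides of the arrow. No bond breaks as drawn.

As drawn, from left to right, this step is a 1,3-dipolar cycloaddition of an azomethine ylide to an alkene.

What is the ylide made of? The azomethine ylide `C/[N+:2]([CH2-:6])=[CH:4]/C#N` is built on the three atoms C6, N2 and C4. N2 carries the formal positive charge and C6 the formal negative charge. N2 is joined to C4 by a double bond and to C6 by a single bond.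

What stands on these three atoms? C6 is a bare methylene end, with two hydrogens and no other group. C4 carries one hydrogen and the cyano group. N2 bears a methyl group.

What does the alkene bring? In `CN(C)[CH:3]=[CH2:8]` the double bond joins two carbons. C8 is a terminal methylene carbon with two hydrogens. C3 carries one hydrogen and a dimethylamino group, attached through its nitrogen.

Which atoms meet? C4 meets C8, and C6 meets C3. Each new bond joins a carbon that carries a group to a methylene carbon.

What comes out? The product `CN(C)[C@H]1C[C@H](C#N)N(C)C1` holds a five-membered ring with one nitrogen in it. In the labelled form `CN(C)[C@@H:3]1[CH2:6][N:2](C)[C@@H:4](C#N)[CH2:8]1` the atoms run C3, C6, N2, C4, C8 round the ring. The cyano group stays on C4, the dimethylamino group on C3 and the methyl group on N2. N2 is now a neutral nitrogen with three single bonds. C3 and C4 each carry four different substituents and are drawn as stereocentres, with C8 as the one methylene carbon between them in the ring.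

Which transition state is in question, and what is asked of it? The step runs here through its endo transition state, and the path was followed from that saddle point down to both ends. What share of their change have C4-C8 and C6-C3 made at the saddle point?

At B3LYP-D3(BJ)/def2-SVP in the gas phase: electronic energies, counted from the complex of the two partners; a bond's progress is the share made of its change in Wiberg bond order between the path's two ends. The barrier comes to 14.9 kcal/mol, the reaction energy to -35.4 kcal/mol. The saddle point in numbers: C4-C8 2.32 Å (bond order 0.34) and C6-C3 2.32 Å (bond order 0.35). On the mean the two forming bonds have come 36% of their way at the saddle point; the 258 steps of its class computed alike show a median of 27%, eight of ten between 20% and 30%: this step lies over the upper end of that span. Cut in two at their median reaction energy, -43.0 kcal/mol, these steps stand so: the more downhill half has its saddle points at a median of 26%, the other half at 27%: within a point of each other: in this class the two halves do not part; this step is of the less downhill half. Three classes computed alike, in the order of their median reaction energies, each with that median and with the median of how far the bonds have come at its saddle points: this step's class, 258 steps: -43.0 kcal/mol, 27%; a [2+2] cycloaddition of two ketenes to a 4-alkylidene beta-lactone (the diketene type), 251 steps: -30.8 kcal/mol, 33%; a [1,5]-sigmatropic hydrogen shift, 508 steps: -3.4 kcal/mol, 49%. Within 7 points of the median of this step's class: there lie eight of ten or more of its steps, and so much a next step of the class has to allow for. For steps of this kind the more reliable ωB97M-V/def2-TZVP puts the reaction energy about 9 kcal/mol lower than B3LYP-D3(BJ)/def2-SVP does, which would make it about -44 kcal/mol for this step. At ωB97M-V/def2-TZVP the median reaction energy for this step's class would be about -52 kcal/mol in place of -43.0 kcal/mol.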